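Two sulfoxides are set side by side here, `C[S@@:4](=[O:9])[CH2:7][CH2:5]C=O` and `COC([CH2:5][CH2:7][S@:4](C)=[O:9])OC`. In both, the sulfur S4 carries a methyl group and the oxygen O9 and is joined to the methylene carbon C7. C7 is joined to C5, which bears the hydrogen H5 and one other group. That group is the one change: a formyl group in the first molecule, a dimethoxymethyl group in the second. The reaction of the formyl member is drawn as `C[S@@:4](=[O:9])[CH2:7][CH2:5]C=O>>C[S:4][OH:9].O=C[CH:5]=[CH2:7]`. In this step H5-O9 forms, while H5-C5 and C7-S4 break, S4-O9 drops to a single bond, and C5-C7 rises to a double bond. The varied group therefore sits directly on an atom that loses a bond to hydrogen and gains a double bond to its neighbour.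

The forecaster reasoned that the proton transfer would run ahead of the carbon-sulfur cleavage and that C5 would carry partial negative charge. It reasoned that the formyl carbonyl could take up that charge and that the transition state would enjoy part of the conjugation of the unsaturated aldehyde product. The forecaster thought the dimethoxymethyl group would offer no pi system for the developing charge. The forecaster concluded that the formyl member would have the lower barrier and that the gap would be one typical of a conjugating carbonyl on the proton-losing carbon.

Barriers are counted from the reactant at its lowest located minimum; unless something else is named they are given in electronic energy, in the gas phase, at ωB97M-V/def2-TZVP//B3LYP-D3(BJ)/def2-SVP. On the order of the two members, the blind forecast that the formyl member would have the lower barrier holds: the barrier in electronic energy above the reactant at its lowest located minimum at ωB97M-V/def2-TZVP//B3LYP-D3(BJ)/def2-SVP in the gas phase for the formyl member, 22.2 kcal/mol, is lower than that for the dimethoxymethyl member, 34.5 kcal/mol. The blind forecast of 5.0 kcal/mol for the gap by which the formyl member would lie below the other, both barriers taken in electronic energy above the reactant at its lowest located minimum at ωB97M-V/def2-TZVP//B3LYP-D3(BJ)/def2-SVP in the gas phase, came out 7.3 kcal/mol too small. Read from one member to the other, the barrier in electronic energy above the reactant at its lowest located minimum at ωB97M-V/def2-TZVP//B3LYP-D3(BJ)/def2-SVP in the gas phase of the dimethoxymethyl member lies 12.3 kcal/mol above that of the formyl member. With the method used for the geometries, the barrier in electronic energy above the reactant at its lowest located minimum at B3LYP-D3(BJ)/def2-SVP in the gas phase for the formyl member, 13.7 kcal/mol, is lower than that for the dimethoxymethyl member, 22.4 kcal/mol.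

The transition states come next, and the bond orders are of Wiberg's kind, in the IAO basis, at B3LYP-D3(BJ)/def2-SVP. The group stands on C5. The next bond to ask about is H5-C5, which breaks at that very carbon. H5-C5 at the transition state of the dimethoxymethyl member, 1.36 Å, is shorter than that bond at the transition state of the formyl member, 1.46 Å, and the share of its change in bond order that H5-C5 has made at the transition state of the dimethoxymethyl member, 53%, is smaller than that at the transition state of the formyl member, 60%. Beside it stands C7-S4, the bond that breaks at the neighbouring carbon. C7-S4 at the transition state of the formyl member, 2.08 Å, is shorter than that bond at the transition state of the dimethoxymethyl member, 2.39 Å, and the share of its change in bond order that C7-S4 has made at the transition state of the dimethoxymethyl member, 48%, is larger than that at the transition state of the formyl member, 22%. Then comes H5-O9, the new bond to the sulfoxide oxygen. H5-O9 at the transition state of the formyl member, 1.19 Å, is shorter than that bond at the transition state of the dimethoxymethyl member, 1.25 Å, and the share of its change in bond order that H5-O9 has made at the transition state of the formyl member, 57%, is larger than that at the transition state of the dimethoxymethyl member, 51%.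

Each member's bonds can also be set against one another. At the transition state of the formyl member, H5-C5 and H5-O9 are about equally far along, and at the transition state of the formyl member, H5-C5 is further along than C7-S4. H5-C5 and H5-O9 are about equally far along at the transition state of the dimethoxymethyl member. As for the place of the saddle point on the path, the transition state is central in both members. The step ends in two molecules for each member, and the reaction energy in electronic energy between the separate, relaxed molecules of the two sides at ωB97M-V/def2-TZVP//B3LYP-D3(BJ)/def2-SVP in the gas phase for the dimethoxymethyl member, 20.6 kcal/mol, is higher than that for the formyl member, 17.4 kcal/mol.

Does the H5-O9 distance at the transition state go along with the barrier in this pair?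

In this pair the lower barrier in electronic energy above the reactant at its lowest located minimum at ωB97M-V/def2-TZVP//B3LYP-D3(BJ)/def2-SVP in the gas phase goes with the shorter H5-O9 distance at the transition state.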